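On seeing `N[CH2:3][N:7]=[C:4]=O>>N/[CH:3]=[N:7]/[CH:4]=O`, the forecaster thought of a hydrogen shift in which H3 would pass across N7 from C3 to C4.

What can be read off the drawing comes before any estimate. C3 carries the amino group, N7 and two hydrogens, of which H3 is one. C4 is the cumulated carbon, doubly bonded to N7 and to oxygen. Across the arrow C3-H3 breaks and C4-H3 forms, C3-N7 rises to a double bond and N7-C4 drops to a single bond.

What would such a shift cost? The forecaster pictured C3, H3, C4 and N7 in a ring of four atoms. It reasoned that a four-centre shift should be costly because the hydrogen must bridge two carbons held close by the single atom between them. The forecaster argued that the amino group would help C3 part with the hydrogen as a hydride-like fragment. It expected the strongly electrophilic C4 to welcome that fragment. The forecaster judged that these two features would soften the cost but that the small ring would still keep it up. From that balance, it inferred a figure for the barrier.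

And the partial bonds to H3? The forecaster assumed that both carbons would bind the hydrogen about equally well at the crossing point. It expected the two partial bonds to come out close in length, with the forming bond a little longer than the breaking one. The forecaster concluded that the transition state would be central.

What has to be established first is the shape of the path. Along the path the bonds change in one stage, and the optimised structure has a single imaginary frequency of 1230i cm-1. Which motions make up that mode? C4-H3 makes up 53% of the stretching of the two forming and breaking bonds in the imaginary mode, and C3-H3 makes up 47% of the stretching of the two forming and breaking bonds in the imaginary mode.

Next comes the height of the climb, whose terms need fixing: energies are given in electronic energy at M06-2X/def2-TZVP//B3LYP-D3(BJ)/def2-SVP in the gas phase, unless something else is named, and a barrier is counted from the minimum at the reactant end of the path. The calculation gives a barrier in electronic energy above the minimum at the reactant end of the path at M06-2X/def2-TZVP//B3LYP-D3(BJ)/def2-SVP in the gas phase that comes to 59.6 kcal/mol. The blind forecast of 50.0 kcal/mol for the barrier in electronic energy above the minimum at the reactant end of the path at M06-2X/def2-TZVP//B3LYP-D3(BJ)/def2-SVP in the gas phase lies 9.6 kcal/mol under the calculated value.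

What does the step cost from end to end? The computed figure is a reaction energy of 1.4 kcal/mol in electronic energy between the minima at the two ends of the path at M06-2X/def2-TZVP//B3LYP-D3(BJ)/def2-SVP in the gas phase.

Now the question of where H3 stands. Take the bond from H3 to C4: the computed geometry has C4-H3 measuring 1.13 Å at the product end of the path and C4-H3 measuring 1.44 Å at the transition state. The forecast of 1.43 Å for C4-H3 is 0.01 Å shorter than the calculated value and counts as a hit. At C3 the geometry shows C3-H3 measuring 1.11 Å at the reactant end of the path and C3-H3 measuring 1.57 Å at the transition state. The forecast of 1.40 Å for C3-H3 is 0.17 Å shorter than the calculated value. Side by side, C4-H3 at the transition state, 1.44 Å, is shorter than C3-H3, 1.57 Å. The forecast that the forming bond would be a little longer than the breaking one does not hold.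

Distances leave a further question open: how far has the bonding itself moved? Here by bond order is meant the Wiberg bond order in the IAO basis, by charge the IAO charge, at B3LYP-D3(BJ)/def2-SVP. For the two bonds to H3 the calculation finds C4-H3 with a bond order of 0.41 at the transition state and C3-H3 with a bond order of 0.35. The other two bonds of the ring appear as C3-N7 with a bond order of 1.07 and N7-C4 with a bond order of 1.50. In terms of progress, C4-H3 has made 46% of its change in bond order, and C3-H3 has made 62% of its change in bond order. The two forming and breaking bonds have made 54% of their change in bond order on average. The blind forecast that the transition state would be central holds: this is a central transition state.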